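As drawn in `O=[c:4]1[o:5][n:3][c:9]([CH2:2]C2OCCO2)[o:8]1>>O=[C:4]=[O:5].C1COC([CH2:2][N:3]=[C:9]=[O:8])O1`, C9 carries the methylene carbon C2, and its two ring neighbours are N3 and O8. The other carbon on C2 belongs to a cyclic acetal. Note for later: that acetal is a five-membered ring of three carbons and two oxygens, with both oxygens on one carbon. The starting molecule's other ring is five-membered too: two carbons, two oxygens and a nitrogen, plus a carbonyl oxygen outside the ring. C4 is the carbonyl carbon, bound to both ring oxygens, O5 and O8, and O5 is the one on N3.

The ring opens at two places: N3-O5 breaks and C4-O8 breaks. C4 leaves with O5 and its carbonyl oxygen as carbon dioxide, and O5-C4 rises to a double bond. The methylene group shifts from carbon to nitrogen: C2-C9 breaks and C2-N3 forms. In the second product N3 bears C2 and a double bond to C9, and C9-O8 rises to a double bond, which leaves C9 with two double bonds and no carbon substituent.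

Of this reaction's class 49 reactions are computed by us and summarised on a card (the numbers of one class's reactions, counted together); each is, as drawn, a loss of carbon dioxide from a dioxazolone to an isocyanate (the Lossen type); without exception they start from a 1,4,2-dioxazol-5-one whose position 3 is bound to a CH2 group. All energies here are electronic, at ωB97M-V/def2-TZVP//B3LYP-D3(BJ)/def2-SVP in the gas phase, and a barrier is measured from the minimum at the reactant end of the path. Eight of ten barriers of the card lie between 41.4 kcal/mol and 42.7 kcal/mol; the median is 41.9 kcal/mol. The card checks itself: one member is left out and estimated by the median of the rest, and so each in turn; the mean miss is 0.4 kcal/mol, and for 100% of the members the estimate comes within two kcal/mol. The estimate for this reaction is 41.9 kcal/mol: the median of the members beside it. This reaction's own calculation finds a barrier of 43.7 kcal/mol. This barrier lies over the upper end of the span in which eight of ten of the card's barriers lie. The estimate stands 1.8 kcal/mol too low, which is larger than the 0.4 kcal/mol that the card errs by on the mean. At the saddle point, for C2-N3 the card's middle eight tenths run from 2.20 Å to 2.24 Å, the card's estimate is 2.21 Å, the calculated length 2.19 Å; for C2-C9 the card's middle eight tenths run from 1.56 Å to 1.58 Å, the card's estimate is 1.57 Å, the calculated length 1.56 Å; for N3-O5 the card's middle eight tenths run from 1.91 Å to 1.94 Å, the card's estimate is 1.93 Å, the calculated length 1.95 Å; for C4-O8 the card's middle eight tenths run from 2.15 Å to 2.24 Å, the card's estimate is 2.19 Å, the calculated length 2.21 Å.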